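`[CH2:5]=[N+:9]=[N-:1].CC[CH:3]=[S:6]`

The bonds change in a ring of five atoms: C5, N9, N1, C3 and S6. The step as drawn is `[CH2:5]=[N+:9]=[N-:1].CC[CH:3]=[S:6]>>CC[C@H:3]1[N:1]=[N:9][CH2:5][S:6]1`. The step drawn here, read from left to right, is a 1,3-dipolar cycloaddition of a diazo compound to a thiocarbonyl group. Two molecules stand on the left. One is diazomethane, a chain of three atoms: C5 at one end with two hydrogens, N9 in the middle with a formal plus charge, and N1 at the other end with a formal minus charge. The other is propanethial, a thioaldehyde, in which C3 bears an ethyl group and a hydrogen and is double-bonded to S6. One molecule stands on the right, a five-membered ring with no formal charges, in which C3 is a stereocentre, drawn as one mirror form. Two bonds form: C5-S6 joins the carbon end of the chain to sulfur, and N1-C3 joins its nitrogen end to the thioaldehyde carbon. No bond breaks outright. C5-N9 drops to a single bond, and S6-C3 drops to a single bond. Throughout this class two molecules become one; energies, geometries and harmonic frequencies alike come from B3LYP-D3(BJ)/def2-SVP, gas phase; both reaction energies are taken between the separate, relaxed molecules of the two sides, the reactant side's energy being taken off the product side's; each species counts as an ideal gas at 1 atm, 298.15 K. In electronic energy the reaction energy is -33.9 kcal/mol, in free energy -16.7 kcal/mol: this step's correction comes to +17.2 kcal/mol. The entropy term alone comes to +13.8 kcal/mol: the product is one molecule where two moved and turned freely, and that motion is now vibration; beside the entropy term stands +3.4 kcal/mol of zero-point energy and thermal enthalpy. Over all 22,021 computed steps in which two molecules become one, whatever their class, none larger than 28 non-hydrogen atoms, +18.1 kcal/mol is the median correction, and from +16.1 kcal/mol to +19.7 kcal/mol lie four in five; so a step of no known class is estimated by its electronic reaction energy plus 18.1 kcal/mol, with 2.0 kcal/mol as the margin. That count is mostly of cycloadditions, though, and a whole class of any kind can lie outside its margin, often at about 15 kcal/mol. Counting this class alone, 71 steps give a median correction of +17.6 kcal/mol, four in five between +16.5 kcal/mol and +18.5 kcal/mol; this step lies inside that range. Knowing the class sharpens the estimate: add 17.6 kcal/mol to the electronic reaction energy of a further step to reach the one in free energy, margin 1.1 kcal/mol, that range's farthest reach from its median; such a margin covers the correction alone and says nothing of how accurate either reaction energy is. This step by the coarser rule: -15.8 kcal/mol, against -16.7 kcal/mol from the calculation, a gap of 0.9 kcal/mol, inside that rule's margin of 2.0 kcal/mol. With the class known, -33.9 kcal/mol plus 17.6 kcal/mol comes to -16.3 kcal/mol, which leaves 0.4 kcal/mol to the computed -16.7 kcal/mol, inside the class's margin of 1.1 kcal/mol; on this step the class's rule is the closer of the two.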